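The one bond to be broken in `C[Si](C)(C)[C:3]1=[CH:6][CH:9]=[CH:8][S:1][C:2]1(C)C>>C[Si](C)(C)[C:3](=[C:2](C)C)/[CH:6]=[CH:9]\[CH:8]=[S:1]` is S1-C2, and three bonds drawn single, S1-C8, C2-C3 and C6-C9, rise to double bonds, while C3-C6 and C9-C8 drop to single bonds. As drawn, from left to right, this step is a six-electron ring opening of a 2H-thiopyran, in which the bond from sulfur to the saturated ring carbon breaks, to an open-chain thiocarbonyl compound with a cis middle double bond. The reactant is a six-membered ring made up of S1, C2, C3, C6, C9 and C8. C2 is the saturated ring carbon, bonded to S1 and C3, and it bears two methyl groups. C3 bears the trimethylsilyl group and is double-bonded to C6. C6 and C9 each bear one hydrogen and are joined by a single bond. C9 is double-bonded to C8, which bears one hydrogen and is singly bonded to S1. In the product the ring is gone: S1 is a terminal thiocarbonyl sulfur bound to C8 alone, and C2, with its two methyl groups, is the outer end of a double bond to the silyl-bearing C3. On geometries from B3LYP-D3(BJ)/def2-SVP throughout: electronic energies in the gas phase, with barriers from the reactant at its lowest located minimum. This step's barrier reads 21.9 kcal/mol at B3LYP/def2-SVP and 22.5 kcal/mol at B3LYP-D3(BJ)/def2-SVP, a move by +0.6 kcal/mol. In its class the 290 steps computed alike have a median move of +0.1 kcal/mol; between -0.1 kcal/mol and +0.5 kcal/mol fall eight of ten moves: this step lies over the upper end of that span. A small median move, +0.1 kcal/mol: the allowance is what to mind; on a next step computed alike the B3LYP/def2-SVP barrier and the class's median together estimate the barrier that B3LYP-D3(BJ)/def2-SVP would give, allowance 0.4 kcal/mol: in eight of ten cases or more a counted step stayed within the allowance. Left as they are, this step's two barriers are 0.6 kcal/mol apart; the sum comes to 22.0 kcal/mol with the median, 0.5 kcal/mol away: outside the allowance. This step is one of the 290 steps counted. This step's barrier is better taken from ωB97M-V/def2-TZVP, which on the same geometries gives 30.3 kcal/mol.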